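`C=CC[N+:5](=[CH2:9])[O-:3].C/[CH:4]=[CH:6]/[N+](=O)[O-]`

Look at the ring of five atoms in which everything happens: C9, N5 and O3 from one molecule, C4 and C6 from the other. The three-atom piece belongs to `C=CC[N+:5](=[CH2:9])[O-:3]`, where N5 carries a formal positive charge, O3 a formal negative one, and C9 is a methylene end drawn with a double bond to N5. The two-atom piece is the carbon-carbon double bond of `C/[CH:4]=[CH:6]/[N+](=O)[O-]`, with a methyl group on C4 and the nitro group on C6.

What must change? C9-C4 forms and O3-C6 forms, which closes the ring of `C=CC[N:5]1[CH2:9][C@H:4](C)[C@@H:6]([N+](=O)[O-])[O:3]1`. C9-N5 drops to a single bond, and C4-C6 drops to a single bond. The allyl group on N5 stays as it is drawn. The saddle point that the calculation locates is the exo one.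

Now you want the height of that saddle point. How high is it, and counted from where? Does the answer depend on the method that evaluates the same geometries? Does a surrounding medium move it? Before any value, fix the convention: unless something else is named, an energy here is an electronic energy at ωB97M-V/def2-TZVP on geometries from B3LYP-D3(BJ)/def2-SVP in the gas phase, and a barrier is counted from the separated molecules.

With that settled, the approach of the two molecules meets a 9.2 kcal/mol barrier in electronic energy above the separated molecules at ωB97M-V/def2-TZVP//B3LYP-D3(BJ)/def2-SVP in the gas phase.

Is that the only place to start counting? There is a second starting point on the way in. Seen from there, the same saddle point presents a 14.6 kcal/mol barrier in electronic energy above the complex of the two partners at ωB97M-V/def2-TZVP//B3LYP-D3(BJ)/def2-SVP in the gas phase. And at the level of the geometries themselves? There, counted from the complex of the two partners the barrier in electronic energy at B3LYP-D3(BJ)/def2-SVP in the gas phase is 8.2 kcal/mol higher than counted from the separated molecules. The depth of the complex is no sharp number here: in a double-zeta basis close partners borrow each other's basis functions, and that lowers both the complex and the transition state by a few kcal/mol against the separated molecules.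

Next, keep every geometry fixed and change the method alone. What does each one give? Side by side, on the geometries optimised at B3LYP-D3(BJ)/def2-SVP, the saddle point's and those of the minima on both sides, the barrier in electronic energy above the separated molecules in the gas phase comes to 2.8 kcal/mol at B3LYP-D3(BJ)/def2-SVP, 9.7 kcal/mol at M06-2X/def2-TZVP, 4.5 kcal/mol at ωB97X-D/def2-SVP and 9.2 kcal/mol at ωB97M-V/def2-TZVP. You can also read these against the geometry's own level. For one of them, in electronic energy in the gas phase, the change from B3LYP-D3(BJ)/def2-SVP to ωB97X-D/def2-SVP//B3LYP-D3(BJ)/def2-SVP raises the barrier, counted from the separated molecules, by 1.7 kcal/mol. For another, in electronic energy in the gas phase, the change from B3LYP-D3(BJ)/def2-SVP to M06-2X/def2-TZVP//B3LYP-D3(BJ)/def2-SVP raises the barrier, counted from the separated molecules, by 6.9 kcal/mol.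

That leaves the medium. Take toluene to begin with, in two continuum descriptions. In one, going from the gas phase to a conductor-like polarizable continuum model of toluene at B3LYP-D3(BJ)/def2-SVP, in electronic energy, moves the barrier, counted from the separated molecules, by 0.8 kcal/mol, which counts as about the same. In the other, going from the gas phase to the SMD (solvation model based on density) continuum model of toluene at B3LYP-D3(BJ)/def2-SVP, in electronic energy, moves the barrier, counted from the separated molecules, by 0.9 kcal/mol, which counts as about the same. And acetonitrile? Here the two descriptions answer separately again. With one of them, going from the gas phase to the SMD (solvation model based on density) continuum model of acetonitrile at B3LYP-D3(BJ)/def2-SVP, in electronic energy, moves the barrier, counted from the separated molecules, by 0.5 kcal/mol, which counts as about the same. With the other, going from the gas phase to a conductor-like polarizable continuum model of acetonitrile at B3LYP-D3(BJ)/def2-SVP, in electronic energy, raises the barrier, counted from the separated molecules, by 1.3 kcal/mol.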